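`C[C@@H:3]1[CH:9]=[C:8](C2CC2)[CH2:7][N:2]=[N:1]1>>C/[CH:3]=[CH:9]\[C:8](C1CC1)=[CH2:7].[N:2]#[N:1]`

`C[C@@H:3]1[CH:9]=[C:8](C(=O)C(F)(F)F)[CH2:7][N:2]=[N:1]1>>C/[CH:3]=[CH:9]\[C:8](C(=O)C(F)(F)F)=[CH2:7].[N:2]#[N:1]`

Read from left to right, both reactions drawn here are of one class: each is a retro-Diels-Alder loss of dinitrogen from a 3,6-dihydropyridazine to a diene.

Same in both: a six-membered ring with two adjacent nitrogens joined by a double bond, one carbon-carbon double bond across the ring from them, and a methyl group. Going round the ring: N1 is double-bonded to N2, N2 is bonded to the methylene carbon C7, C7 to C8, C8 is double-bonded to C9, C9 to C3, and C3, which carries the methyl group and a hydrogen, closes back onto N1. Two bonds break, C3-N1 and C7-N2, in the cyclopropyl member and the trifluoroacetyl member alike. C3-C9 rises to a double bond, C8-C7 rises to a double bond, C9-C8 drops to a single bond, and N2-N1 ends as a triple bond. The one thing changed is the group on C8. The cyclopropyl member has its cyclopropyl ring there; the trifluoroacetyl member has a carbonyl carbon there, bearing a trifluoromethyl group. Worth keeping straight: C8 sits next to C7, which gives up its bond to N2, and two bonds away from C3. The bond from C8 to the group stays intact. What leaves is dinitrogen; what remains is an open-chain diene, with the group still on C8 and the methyl group still on C3.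

Two barriers that lie 1.0 kcal/mol or less apart count as too close to call; both levels are asked on one set of geometries, optimised at B3LYP-D3(BJ)/def2-SVP; electronic energy and the gas phase hold for every barrier here; the two barriers have one kind of zero: the reactant at its lowest located minimum.

For the cyclopropyl member the barrier at M06-2X/def2-TZVP is 17.1 kcal/mol, for the trifluoroacetyl member it is 14.9 kcal/mol; between the two lies a gap of 2.2 kcal/mol, the trifluoroacetyl member being the lower.

The cyclopropyl member comes to a barrier of 18.6 kcal/mol at ωB97M-V/def2-TZVP, the trifluoroacetyl member to one of 16.2 kcal/mol; the gap is 2.4 kcal/mol, and the lower barrier is the trifluoroacetyl member's.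

With the change of level the cyclopropyl member's barrier moves by +1.5 kcal/mol and the trifluoroacetyl member's by +1.3 kcal/mol; the gap between the two, counted as the trifluoroacetyl member's barrier less the cyclopropyl member's, changes from -2.2 kcal/mol to -2.4 kcal/mol, by 0.2 kcal/mol.

Over 315 counted pairs, made of 253 reactions of this class, by size, the median move is 1.1 kcal/mol for a barrier and 0.2 kcal/mol for a gap, and eight gaps of ten move by 0.3 kcal/mol or less; the order that is called at M06-2X/def2-TZVP, in 146 pairs, stands at ωB97M-V/def2-TZVP in 133, is turned round in none and is too close to call in 13; this pair is among those counted.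

Where a further pair of the class comes in, the gap at ωB97M-V/def2-TZVP is usually found within 0.3 kcal/mol of the gap at M06-2X/def2-TZVP; the barriers themselves move at least twice as far: 1.1 kcal/mol in the median against 0.2 kcal/mol; the 0.3 kcal/mol comes from the spread of the gaps' moves and holds nothing of the error of either level.

This pair's gap moves by 0.2 kcal/mol, within the 0.3 kcal/mol that eight of ten keep; the trifluoroacetyl member has the lower barrier at M06-2X/def2-TZVP and at ωB97M-V/def2-TZVP alike: the order holds.

How often such an estimate holds was counted on some computed cases of the class; for further cases it may hold less often.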